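What has to happen to the bonds? In `C1O[CH2:7][CH:6]=[C:1]1[CH3:3]` two bonds to hydrogen break, C3-H3 on the methyl group and C7-H7 on the ring carbon next to oxygen. One new bond, H3-H7, forms. The two hydrogens leave as `[H][H]`. What remains is `C1O[CH:7]=[CH:6][C:1]1=[CH2:3]`. In the carbon chain between the two sites, C3-C1 rises to a double bond, C1-C6 drops to a single bond, and C6-C7 rises to a double bond. The whole step reads `C1O[CH2:7][CH:6]=[C:1]1[CH3:3]>>C1O[CH:7]=[CH:6][C:1]1=[CH2:3].[H][H]`.

How are the reacting atoms arranged at the saddle point? They form a ring of six atoms: C3, C1, C6, C7, H7 and H3.

A sceptic now asks what must be fixed ahead of any energy. At which level were the structures found, and from where is the climb counted? The convention is this: energies are given in electronic energy at B3LYP-D3(BJ)/def2-SVP in the gas phase, unless something else is named, and a barrier is counted from the minimum at the reactant end of the path.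

How high is the climb on the geometry's own terms? For this loss of hydrogen the calculation finds a barrier of 85.4 kcal/mol in electronic energy above the minimum at the reactant end of the path at B3LYP-D3(BJ)/def2-SVP in the gas phase.

What does the same saddle point cost when the dispersion term is left out? The single points yield a barrier of 87.9 kcal/mol in electronic energy above the minimum at the reactant end of the path at B3LYP/def2-SVP//B3LYP-D3(BJ)/def2-SVP in the gas phase. On that term itself, at B3LYP-D3(BJ)/def2-SVP, in electronic energy, the D3(BJ) dispersion term lowers the barrier, counted from the minimum at the reactant end of the path, by 2.4 kcal/mol.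

What of the two levels with the other basis set? One of them comes to a barrier of 91.6 kcal/mol in electronic energy above the minimum at the reactant end of the path at M06-2X/def2-TZVP//B3LYP-D3(BJ)/def2-SVP in the gas phase. The other returns a barrier of 91.0 kcal/mol in electronic energy above the minimum at the reactant end of the path at ωB97M-V/def2-TZVP//B3LYP-D3(BJ)/def2-SVP in the gas phase.

Where does the product side lie? At the geometry's own level there is a reaction energy in electronic energy between the minima at the two ends of the path at B3LYP-D3(BJ)/def2-SVP in the gas phase that comes to 29.3 kcal/mol. With the dispersion term left out there is a reaction energy in electronic energy between the minima at the two ends of the path at B3LYP/def2-SVP//B3LYP-D3(BJ)/def2-SVP in the gas phase that comes to 29.3 kcal/mol. Next stands a reaction energy in electronic energy between the minima at the two ends of the path at M06-2X/def2-TZVP//B3LYP-D3(BJ)/def2-SVP in the gas phase that comes to 30.0 kcal/mol. The remaining level has a reaction energy in electronic energy between the minima at the two ends of the path at ωB97M-V/def2-TZVP//B3LYP-D3(BJ)/def2-SVP in the gas phase that comes to 31.0 kcal/mol.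

How do the barriers stand against the geometry's own level? In electronic energy in the gas phase, the change from B3LYP-D3(BJ)/def2-SVP to M06-2X/def2-TZVP//B3LYP-D3(BJ)/def2-SVP raises the barrier, counted from the minimum at the reactant end of the path, by 6.2 kcal/mol. In electronic energy in the gas phase, the change from B3LYP-D3(BJ)/def2-SVP to ωB97M-V/def2-TZVP//B3LYP-D3(BJ)/def2-SVP raises the barrier, counted from the minimum at the reactant end of the path, by 5.6 kcal/mol.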